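`FC(F)(F)c1cccc([C:7]#[N+:4][CH-:8][C:3](C(F)(F)F)=[O:1])c1`

What has to be made and what has to be broken? C7-O1 has to be made, and no bond has to be broken outright, as you can read from the drawing: `FC(F)(F)c1cccc([C:7]#[N+:4][CH-:8][C:3](C(F)(F)F)=[O:1])c1>>FC(F)(F)c1cccc(-[c:7]2[o:1][c:3](C(F)(F)F)[cH:8][n:4]2)c1`. As drawn, from left to right, this step is a ring closure of a C-acyl nitrile ylide to an oxazole. Now look at the atoms around that new bond. C7 carries the aryl ring with its trifluoromethyl group and is triply bonded to N4, which bears a formal positive charge. C8 bears the formal negative charge and one hydrogen, and it links N4 to C3. C3 carries the second trifluoromethyl group and the carbonyl oxygen O1. Count the ring in the product and you get five atoms. The chain has to reorganise as well: C3-O1 drops to a single bond, C7-N4 drops to a double bond and C8-C3 gains double-bond character.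

So what are your questions? How long is the new bond at the transition state, how far has it come, and does charge shift between its two ends? By bond order is meant the Wiberg bond order in the IAO basis, by charge the IAO charge, at B3LYP-D3(BJ)/def2-SVP. The optimised saddle point has C7-O1 measuring 2.49 Å at the transition state, and the path ends with C7-O1 measuring 1.36 Å at the product end of the path. How far along is that bond? At the transition state you find C7-O1 with a bond order of 0.17 at the transition state, and C7-O1 has covered 10% of the way to its product bond order. What about the rest of the chain? At that same point the calculation has C8-C3 with a bond order of 1.28, C7-N4 with a bond order of 2.24 and C3-O1 with a bond order of 1.59. And the charges? Start from the reactant, with 0.19 e on C7 at the reactant end of the path and -0.47 e on O1. At the transition state you have 0.23 e on C7 at the transition state and -0.47 e on O1. Where does this point lie between reactant and product? The saddle point is early.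

How high is the climb? Energies are given in free energy (harmonic, 1 M) at ωB97M-V/def2-TZVP//B3LYP-D3(BJ)/def2-SVP in the gas phase and a barrier is counted from the reactant at its lowest located minimum, unless something else is named. The calculation gives a 2.1 kcal/mol barrier at ωB97M-V/def2-TZVP//B3LYP-D3(BJ)/def2-SVP in the gas phase, in free energy (harmonic, 1 M), above the reactant at its lowest located minimum. And where does the step end? It ends with a reaction energy of -43.1 kcal/mol at ωB97M-V/def2-TZVP//B3LYP-D3(BJ)/def2-SVP in the gas phase, in free energy (harmonic, 1 M), between the reactant and the product, each at its lowest located minimum.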